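`[Pd+:3]<-1<-2([c:6]3c(sc(C(Nc4n[nH]nn4)=O)c3OCC)C)(<-[CH:1](C#N)=[CH2:2]1)<-[P:5](C)(C)CC[P:4]2(C)C>>[Pd+:3]1<-2(<-[P:4](C)(C)CC[P:5]2(C)C)<-[c:6]2(c(OCC)c(C(Nc3nn[nH]n3)=O)sc2C)[CH2:2][C@@H:1]1C#N`

Read the drawing from the tetrazole end: this five-membered ring of four nitrogens and one carbon carries an amide nitrogen on its carbon, and the amide carbonyl sits on a thiophene ring at the carbon beside sulfur. The next ring carbon bears an ethoxy group and leads to C6, whose other neighbour bears a methyl group and is bonded to sulfur. C6 is the atom bonded to Pd3. The step is an insertion of an alkene into a bond between cationic palladium and an aryl carbon. The alkene C1-C2 carries a cyano group on C1 and is held side-on by Pd3. The origin of energies and structures is OrbMol v2 (a neural network potential). In the starting complex Pd3 carries bis(dimethylphosphino)ethane. P4 and P5 each bear two methyl groups and are linked by a two-carbon chain, making a five-membered ring with Pd3. In the drawing C6-C2 forms while Pd3-C2 breaks and Pd3-C6 loosens. The end form places C2 between C1 and C6, with C1 bonded to Pd3 and still bearing the cyano group. At the end C6 still fills a site on Pd3, and the drawing gives this looser hold as an arrow. At the start C6 stands across Pd3 from P4, at the end C1 from P5; forms with the ligands rearranged were not examined. At the start the alkene already lies near the plane of the other ligands, and the cost of turning it from an upright form is not counted. The system is a cation with one charge, treated without a counterion.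

The forecaster saw the drawing, the kind of step, the method and a note on the starting form, but no number. The forecaster took the metal for a cationic, square-planar centre gripped by a strongly donating, tight-bite diphosphine, with the start already poised for migration. It judged that the cyano group made the alkene a weak donor but a good acceptor, with C2 electrophilic and open to attack by the aryl, leaving C1 on the metal as a stabilised alkyl. It counted the ethoxy and methyl groups beside C6 as electron donors that favoured migration, and it thought they held the ring where its pi system could reach C2, which offset part of their bulk. It expected P4 to weaken the metal-aryl bond further and put the barrier in the moderate range of cationic aryl insertions. It pictured a four-centre saddle point in which Pd3-C6 stretched only a little, the ipso carbon staying bound. It reasoned that a strong carbon-carbon sigma bond replacing the alkene pi bond made the step clearly exothermic, while the loose contact at the end and the crowding limited the gain.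

The calculation then traced these atoms through the step. At the saddle point C6-C2 reads 2.06 Å; it is 2.67 Å at the start and 1.52 Å at the end. On C6-C2 in the transition structure the forecaster said 2.05 Å, which is 0.01 Å too short. Pd3-C6 is 2.06 Å at the start and 2.11 Å in the transition structure. For Pd3-C6 at the saddle the forecast was 2.14 Å, 0.03 Å too long. Pd3-C2 runs from 2.33 Å at the start to 2.36 Å at the transition state and to 2.74 Å at the end. Pd3-C1 moves from 2.15 Å at the transition state to 2.08 Å at the end. At the start C1-C2 is 1.36 Å, at the saddle point 1.43 Å, at the end 1.54 Å. The angle C6-Pd3-C1 is 107° at the start and 91° in the transition structure. At the transition state Pd3-P4 measures 2.30 Å; it is 2.35 Å at the start and 2.24 Å at the end. Pd3-P5 stands at 2.29 Å in the transition structure, against 2.26 Å at the start and 2.36 Å at the end.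

OrbMol v2 imitates ωB97M-V/def2-TZVPD; a small network taught at this level on similar steps corrected its electronic energies. The energy profile comes next. Gas-phase electronic energy is meant, counted from the starting minimum, save where noted. The step has a 4.9 kcal/mol barrier in electronic energy. A single starting conformer lies behind the barrier. The same saddle point carries 5.2 kcal/mol as the free energy of activation at 298 K and one atmosphere (Grimme's treatment of low modes). The correction enters the electronic energy only, and the thermal terms are the potential's own. For the barrier in electronic energy the forecast stood at 14.0 kcal/mol, 9.1 kcal/mol too high. The second minimum sits 23.0 kcal/mol below the first in electronic energy. In free energy at 298 K the end lies at -20.8 kcal/mol against the start. On end minus start in electronic energy the forecaster offered -14.0 kcal/mol, which is 9.0 kcal/mol too high.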